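How high is the barrier for closing this ring, and how far does it differ from one surrounding to another?

Let us begin with the drawing itself: `[CH:4]#[N+:2][NH-:6].CC(C)(C)[CH:7]=[CH2:3]>>CC(C)(C)[C@@H:7]1[NH:6][N:2]=[CH:4][CH2:3]1`. On the left stands a chain of three atoms. C4 bears one hydrogen and is joined by a triple bond to N2. N2 carries a positive formal charge and no hydrogen, and a single bond joins it to N6, which bears one hydrogen and a negative formal charge. So the two ends of the chain are C4 and N6, with N2 in the middle. Its partner is an alkene with two different ends. C3 is a methylene end with two hydrogens. C7 bears one hydrogen and a tert-butyl group, whose central carbon is bonded directly to C7.

Now read across to the right side. Each end of the chain has gained a carbon of the alkene: C4 is bonded to C3, the methylene end, and N6 is bonded to C7, the carbon with the tert-butyl group. The product therefore holds a five-membered ring of C7, N6, N2, C4 and C3. The tert-butyl group stands on a ring carbon next to the nitrogen that bears a hydrogen, and C3 links C7 to C4. No hydrogen changes its atom, and the formal charges are gone from the drawing. C7 now carries four different groups, which makes it a stereocentre.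

Two bonds form in this one step. At the saddle point, the reacting atoms form a ring of five atoms. That saddle point is what your barrier refers to.

Each number in a solvent rests on single points at the gas-phase geometries, in electronic energy at B3LYP-D3(BJ)/def2-SVP, and is set against the gas phase; the barrier is counted from the complex of the two partners; up to 0.5 kcal/mol counts as about the same. The calculation finds a barrier of 10.8 kcal/mol in the gas phase for this step. Acetonitrile raises the barrier by 1.4 kcal/mol in the conductor-like model and raises it by 0.7 kcal/mol in SMD. C7 keeps its tert-butyl group in every structure of this step. Toluene raises the barrier by 0.8 kcal/mol in the conductor-like model and raises it by 0.1 kcal/mol in SMD: the second counts as about the same as in the gas phase. Acetonitrile leaves the barrier 0.6 kcal/mol above where toluene leaves it, both in the conductor-like model. By charge is meant the IAO charge. The labelled atoms are C4, N2 and N6 of the chain and C3 and C7 of the alkene; at them C4-C3 and N6-C7 form, C4-N2 drops to a double bond, and C3-C7 drops to a single bond. Signs aside, the labelled atoms bear 0.22 e less charge at the transition state than at the reactant end of the path. Take 100 steps computed alike whose labelled atoms bear over 0.10 e less charge, signs aside, at the transition state: acetonitrile in the conductor-like model lowers the barrier in 31 of them, leaves it about the same in 38 and raises it in 31; this step is among the 31 with the higher barrier; in SMD acetonitrile raises this step's barrier.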